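Which bonds change when these two molecules react, and how high is the barrier on the way?

Let us begin at the reactant end of the path and read the two structures atom by atom. The reaction as drawn is `O=C1CC[N+:1](=[CH2:2])[N-:6]1.CNC(=O)[CH:5]=[CH2:7]>>CNC(=O)[C@H:5]1[CH2:2][N:1]2CCC(=O)[N:6]2[CH2:7]1`. As drawn, from left to right, this step is a 1,3-dipolar cycloaddition of an azomethine imine to an alkene.

Take the left-hand molecule, `[CH2:2]=[N+:1]1CCC(=O)[N-:6]1`. Its five-membered ring holds two neighbouring nitrogens, N1 and N6, a carbonyl carbon bonded to N6, and two methylene carbons that link the carbonyl carbon to N1. N1 carries the formal positive charge and a double bond to C2, a methylene carbon outside the ring. N6 carries the formal negative charge. The three atoms C2, N1 and N6 make up the chain that reacts, with N1 as its middle atom.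

The other molecule, `[CH2:7]=[CH:5]C(=O)NC`, is an alkene with its double bond between C5 and C7. C5 bears the methylcarbamoyl group, and C7 is a methylene end.

Now compare the two sides of the arrow. In the drawn product, C2 is bonded to C5, and N6 is bonded to C7. Two bonds form, C2-C5 and N6-C7. C2-N1 drops to a single bond. C5-C7 drops to a single bond. The product keeps the old ring and holds a second five-membered ring, and the two rings share the nitrogen-nitrogen bond. The formal charges of the two nitrogens are gone from the drawing. The transition state in this calculation has the exo shape, and in it the carbonyl of the methylcarbamoyl group is s-trans to the C5-C7 double bond.

The path runs in one stage. To follow that path we need two conventions. The level is B3LYP-D3(BJ)/def2-SVP in the gas phase, the energies are given in electronic energy and a barrier is counted from the complex of the two partners, unless something else is named. The bond orders are of Wiberg's kind, in the IAO basis.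

Now look at the atom pairs C2 and C5, N6 and C7. 3% into the stretch of the path in which the bonds change, the electronic energy at B3LYP-D3(BJ)/def2-SVP in the gas phase stands at 6.1 kcal/mol above the complex of the two partners; C2-C5 is 2.82 Å long (bond order 0.05), N6-C7 is 2.62 Å long (0.07).

Where does the transition state lie? The transition state is reached at 49% of the stretch of the path in which the bonds change.

How high is the climb to it? In the calculation, the climb comes out as a 14.5 kcal/mol barrier in electronic energy above the complex of the two partners at B3LYP-D3(BJ)/def2-SVP in the gas phase. Next to it the calculation places a 16.1 kcal/mol barrier in electronic energy above the complex of the two partners at ωB97M-V/def2-TZVP//B3LYP-D3(BJ)/def2-SVP in the gas phase.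

How far have the bond changes come at that point? Judged by how far the bond changes have come at the transition state, 37% on average (under 40% early, over 60% late), the transition state is early; the per cent of the stretch says where it lies on the way, which is another measure.

Look again at C2-C5 and N6-C7. 50% into the stretch of the path in which the bonds change, the electronic energy at B3LYP-D3(BJ)/def2-SVP in the gas phase stands at 14.4 kcal/mol above the complex of the two partners; C2-C5 is 2.18 Å long (bond order 0.40), N6-C7 is 2.14 Å long (0.37). At 50% of that stretch the path is not yet at its end: the energy there lies 41.8 kcal/mol above the minimum at the product end of the path. The calculation gives a reaction energy that comes to -27.4 kcal/mol in electronic energy between the minima at the two ends of the path at B3LYP-D3(BJ)/def2-SVP in the gas phase.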